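`C[C:6]([CH3:1])=[CH:3][N-:5][N+:4]#[C:8]c1ccccc1`

Two methyl groups sit on C6, one of them the C1 carbon with its hydrogen H1, and a phenyl group sits on C8 in the step `C[C:6]([CH3:1])=[CH:3][N-:5][N+:4]#[C:8]c1ccccc1>>C[C:6](=[CH2:1])/[CH:3]=[N:5]\[N:4]=[CH:8]\c1ccccc1`. The step drawn here, read from left to right, is a [1,6] shift of hydrogen from a methyl group, cis to the dipole on the far carbon of the vinyl group, to the nitrile carbon of an N-vinyl nitrile imine, giving an azine. This shift is one of two rival steps of this nitrile imine, and this calculation does not show it to beat the other, ring closure to a 4H-pyrazole. In the reactant `C[C:6]([CH3:1])=[CH:3][N-:5][N+:4]#[C:8]c1ccccc1`, C6 is doubly bonded to C3, which bears one hydrogen and is joined to the negatively charged N5. N5 is joined to the positively charged N4, and N4 is triply bonded to C8. The chain that links the two carbons exchanging the hydrogen runs C1, C6, C3, N5, N4, C8. The H1-C1 bond breaks and the H1-C8 bond forms in the same step. C1-C6 rises to a double bond, and C6-C3 drops to a single bond. C3-N5 rises to a double bond. N4-C8, drawn triple in the reactant, is drawn double in the product. The product `[CH2:1]=[C:6](C)/[CH:3]=[N:5]\[N:4]=[CH:8]\c1ccccc1` is an azine with no formal charges: C1 is now a methylene end on C6, and C8 now bears the former H1. Counted from the reactant at its lowest located minimum: electronic energies, gas phase, geometries from B3LYP-D3(BJ)/def2-SVP throughout. From B3LYP-D3(BJ)/def2-SVP to ωB97M-V/def2-TZVP this step's barrier goes from 21.4 kcal/mol to 22.1 kcal/mol: by +0.7 kcal/mol. The moves of 99 steps computed alike in its class have the median +1.3 kcal/mol; the middle eight tenths reach from -0.2 kcal/mol to +2.3 kcal/mol: this step lies inside that span. The class's median move, +1.3 kcal/mol, is smaller than the allowance, so it is the allowance that counts; the ωB97M-V/def2-TZVP barrier of a next step computed alike is estimated from its B3LYP-D3(BJ)/def2-SVP barrier by adding the class's median, and 1.5 kcal/mol is the allowance: the sum lay that near in eight of ten or more of the steps counted. With no median added, this step's two barriers, 21.4 kcal/mol and 22.1 kcal/mol, are 0.7 kcal/mol apart; with the median added the sum reads 22.7 kcal/mol and misses by 0.6 kcal/mol: within the allowance. This step is one of the 99 steps counted.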